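Let us put on the board what the forecaster could see, and what not. It had the two drawn structures, the list of bonds that change, the level, the medium and the question. It had no energy, no distance and no bond order from the calculation.

Here is the reactant, `C[CH2:8][C:3](=[O:9])[C:6](N)=[C:7]=N`, and here the product, `[H]/N=[C:7](/[C:6](N)=[C:3]=[O:9])[CH2:8]C`. We read them as drawn. C8 is the methylene carbon of an ethyl group, and in the reactant it is bonded to the carbonyl carbon C3, which carries O9. C3 is joined to C6, the carbon that bears the amino group, and C6 is doubly bonded to C7, which in turn is doubly bonded to a nitrogen. In the product the ethyl group stands on C7. The bond C8-C3 breaks and the bond C8-C7 forms. The single bond C3-C6 rises to a double bond, while the double bond C6-C7 drops to a single bond. C3 is left with two double bonds, one to O9 and one to C6. The atoms C8, C3, C6 and C7 make up a four-membered ring at the transition state, and O9 lies outside that ring.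

Now the forecast. The forecaster reasoned that the step is an alkyl shift across a three-atom unit. It reasoned that the migrating carbon has no lone pair and no pi system that could support a bridging arrangement. The forecaster pictured C8 roughly equidistant from C3 and C7 in a four-membered cyclic transition state. The amino group on C6 was expected to help by donating toward the positive character that should develop on C3 and C7 (probably a mistaken premise, since a donor on the middle carbon of an allyl-like unit is poorly placed to stabilise positive charge on its ends). Even so, the forecaster argued that a strong single bond would have to stretch before the new one could give anything back, so a high barrier was expected. Both partial bonds should be long, with the breaking bond expected to be slightly the shorter of the two. The forecaster thought the two ends of the step would be nearly balanced in energy, so it expected a central transition state.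

We turn to the geometry of the saddle point, and we begin with the bond that is being made. The optimised structure has a C8-C7 distance of 2.05 Å at the transition state, set against a C8-C7 distance of 1.52 Å at the product end of the path. The blind forecast of 2.15 Å for C8-C7 at the transition state was 0.10 Å too long, which counts as a hit.

Next we look at the bond that C8 is giving up. It starts from a C8-C3 distance of 1.52 Å at the reactant end of the path, and the calculation finds a C8-C3 distance of 1.99 Å at the transition state. For this second distance, the forecast of 2.10 Å for C8-C3 was 0.11 Å too long, which counts as a hit.

How do the two partial bonds stand against each other? In the computed structure C8-C3 at the transition state, 1.99 Å, is shorter than C8-C7, 2.05 Å.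

Distances are one way to look at it, and bond orders are another. A word on terms before we use them: by bond order is meant the Wiberg bond order in the IAO basis, by charge the IAO charge, at B3LYP-D3(BJ)/def2-SVP. For the two bonds to C8 we find a bond order of 0.40 for C8-C7 at the transition state and a bond order of 0.43 for C8-C3. The backbone of the ring shows a bond order of 1.30 for C3-C6 and a bond order of 1.24 for C6-C7, and outside the ring there is a bond order of 1.89 for C3-O9. As for the course of the path, along the path the bonds change in one stage.

How far have the bonds to C8 come? In terms of progress, C8-C7 has made 40% of its change in bond order at the transition state, and C8-C3 has made 56% of its change in bond order. Put as one figure, on average the two forming and breaking bonds stand at 48% of their change in bond order. On where the saddle point lies along the path: the blind forecast that the transition state would be central holds: the transition state is central.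

Only the energies remain, and we fix the convention once: the level is ωB97M-V/def2-TZVP//B3LYP-D3(BJ)/def2-SVP in the gas phase and the energies are given in electronic energy, unless something else is named; a barrier is counted from the minimum at the reactant end of the path. Across the whole step the calculation gives a -3.0 kcal/mol reaction energy in electronic energy between the minima at the two ends of the path at ωB97M-V/def2-TZVP//B3LYP-D3(BJ)/def2-SVP in the gas phase. The climb to the four-membered ring comes out as a barrier in electronic energy above the minimum at the reactant end of the path at ωB97M-V/def2-TZVP//B3LYP-D3(BJ)/def2-SVP in the gas phase that comes to 57.8 kcal/mol. The blind forecast of 43.0 kcal/mol for the barrier in electronic energy above the minimum at the reactant end of the path at ωB97M-V/def2-TZVP//B3LYP-D3(BJ)/def2-SVP in the gas phase was 14.8 kcal/mol too low.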